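`C/[N+:7]([CH2-:9])=[CH:2]\C#N.Br[C:8]#[CH:1]`

Two bonds have to be made, C2-C1 and C9-C8, and no bond has to be broken outright: `C/[N+:7]([CH2-:9])=[CH:2]\C#N.Br[C:8]#[CH:1]>>C[N:7]1[CH2:9][C:8](Br)=[CH:1][C@@H:2]1C#N`. As drawn, from left to right, this step is a 1,3-dipolar cycloaddition of an azomethine ylide to an alkyne. On the left, the ylide is a chain of three atoms: C9, N7 and C2. C9 is a methylene end with the formal negative charge. N7 has the formal positive charge, a methyl group and a double bond to C2. C2 carries one hydrogen and the cyano group. Its partner is bromoacetylene, whose triple bond C1-C8 has hydrogen on C1 and bromine on C8. On the right stands one neutral molecule, built on a five-membered ring of N7, C9, C8, C1 and C2. In that ring, C1-C8 is a double bond, and N7 has single bonds only. C2, now bonded to C1, is a stereocentre, drawn as one configuration. The energies are electronic, in the gas phase; both levels are run on one set of geometries, from B3LYP-D3(BJ)/def2-SVP; reaction energies are differences between the separate, relaxed molecules of the two sides. This step's reaction energy reads -77.8 kcal/mol at M06-2X/def2-TZVP and -83.6 kcal/mol at ωB97M-V/def2-TZVP: the reaction energy shifts by -5.8 kcal/mol. Over 482 counted steps of this class, shifts run from -6.7 kcal/mol to -4.3 kcal/mol in eight cases of ten, with a median of -5.5 kcal/mol; among those counted, this step lies inside that span. As to a further step of the class, the estimate of the reaction energy at ωB97M-V/def2-TZVP is the value at M06-2X/def2-TZVP less 5.5 kcal/mol, give or take 1.2 kcal/mol, that span's farthest reach from its median; the margin is on the shift between the two levels alone, not on how accurate either level is. For this step the rule yields -77.8 kcal/mol less 5.5 kcal/mol, that is -83.3 kcal/mol; the value computed at ωB97M-V/def2-TZVP is -83.6 kcal/mol; the difference, 0.3 kcal/mol, is inside the margin.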